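How far apart do the two calculated barriers of this step lie, and what do I allow for on a next step of its kind?

Look at the groups on the reacting atoms in `C/[N:5]=[CH:2]/C.[H]/N=[CH:7]\[NH:9]O>>[H]/N=[CH:7]\[CH:2](C)[N:5](C)[NH:9]O`: C2 carries a methyl group, N5 carries another methyl group, and N9 carries a hydroxyl group. The steps classed with this one are steps that start from two molecules, taken from a public data set and computed anew; they share one pattern of bonds with it: a carbon-carbon bond forms, a nitrogen-nitrogen bond forms, a carbon-nitrogen bond breaks and a carbon-nitrogen double bond becomes a single bond. The class takes in which changing bonds share an atom and leaves out all else in a structure; in size the members go up to 10 non-hydrogen atoms.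

The molecule holding C2 and N5 is an imine, with a double bond between those two atoms and one hydrogen on C2. The other molecule is an open chain. An imino group, with a hydrogen on its nitrogen, is double-bonded to C7, which bears one hydrogen and a single bond to N9. Besides the hydroxyl group, N9 bears one hydrogen. In this step two bonds form and one breaks: C2-C7 forms, N5-N9 forms and N9-C7 breaks, while C2-N5 drops to a single bond. At the saddle point the reacting atoms C2, N5, N9 and C7 make up a ring of four atoms. In the product, C2 now bears the imino carbon C7, and N5 now bears N9 with its hydroxyl group.

On geometries from B3LYP-D3(BJ)/def2-SVP throughout: electronic energies in the gas phase, with barriers from the separated molecules. From B3LYP-D3(BJ)/def2-SVP to ωB97M-V/def2-TZVP this step's barrier goes from 75.2 kcal/mol to 85.2 kcal/mol: by +10.0 kcal/mol. That move has a median of +6.7 kcal/mol in its class (44 steps computed alike) and runs from +4.8 kcal/mol to +9.7 kcal/mol in eight of ten: this step lies over the upper end of that span. What carries over to a next step computed alike is the barrier at B3LYP-D3(BJ)/def2-SVP plus the class's median, with an allowance of 3.0 kcal/mol, as an estimate of the barrier at ωB97M-V/def2-TZVP: eight of ten or more of the counted steps lay inside. Left as it stands, this step's 75.2 kcal/mol at B3LYP-D3(BJ)/def2-SVP lies 10.0 kcal/mol from its barrier at ωB97M-V/def2-TZVP; with the median added the sum reads 81.9 kcal/mol and misses by 3.3 kcal/mol: outside the allowance. This step belongs to the 44 steps counted.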